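Notes to self, on `C[S:3]Cc1ccc(Cl)cc1.N#C[CH2:2][Br:6]>>C[S@+:3](Cc1ccc(Cl)cc1)[CH2:2]C#N.[Br-:6]`.

Looking at these structures, the forecaster thought of a soft sulfur well matched to a carbon-bromine electrophile. As drawn, from left to right, this step is a bimolecular alkylation of a sulfide by an alkyl halide to a sulfonium salt. Partner A is `C[S:3]Cc1ccc(Cl)cc1`, which bears S3, and partner B is `N#C[CH2:2][Br:6]`, which bears C2 and Br6. Reading the drawing: S3 carries a methyl group and a chlorobenzyl group, and C2 carries the cyano group and Br6. S3-C2 forms and C2-Br6 breaks.

The forecaster reasoned that the para-chloro substituent on the ring was too remote to weaken the sulfur much. It reasoned that the cyano group would activate C2 toward backside attack. It argued that bromide would be a good leaving group. The forecaster assumed that neutral partners giving ions would depend on the polar medium to stabilize the developing charges, and it judged the height of the barrier on those grounds. For the transition state the forecaster pictured a roughly synchronous shift, with forming S3-C2 and stretched C2-Br6 at equal lengths. It concluded that such balanced distances would make the saddle point central.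

Now the calculation, and the shape of the path comes before anything else: the path runs in one stage, with a single imaginary frequency of 412i cm-1 at the saddle point. Start with the bond that has to break. Partner B opens with C2-Br6 measuring 1.98 Å at the reactant end of the path, and the stretched bond comes to C2-Br6 measuring 2.52 Å at the transition state. The forecast of 2.45 Å for C2-Br6 was 0.07 Å too short, which counts as a hit.

Then the sulfur side. The sulfonium ion carries S3-C2 measuring 1.83 Å at the product end of the path. Next to it stands S3-C2 measuring 2.46 Å at the transition state. The forecast of 2.45 Å for S3-C2 was 0.01 Å too short, which counts as a hit. The atoms S3, C2 and Br6 make an angle S3-C2-Br6 of 171° at the transition state.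

Bond orders come next, and the bond orders are of Wiberg's kind, in the IAO basis, at B3LYP-D3(BJ)/ma-def2-SVP (with p functions on hydrogen). The two bonds in question show an S3-C2 bond order of 0.39 at the transition state and a C2-Br6 bond order of 0.43. Put as progress, S3-C2 stands at 41% of its change in bond order, and C2-Br6 stands at 56% of its change in bond order. The imaginary mode gets shared out as well: of the stretching of the two forming and breaking bonds in the imaginary mode, S3-C2 makes up 53%. The two forming and breaking bonds have made 48% of their change in bond order on average at the transition state. The blind forecast that the transition state would be central holds: the saddle point is central.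

Frontier orbitals now, still in electron volts: the gap from the HOMO of partner A to the LUMO of partner B at B3LYP-D3(BJ)/ma-def2-SVP (with p functions on hydrogen), 4.5 eV, is smaller than the gap from the HOMO of partner B to the LUMO of partner A at B3LYP-D3(BJ)/ma-def2-SVP (with p functions on hydrogen), 7.3 eV.

On to the energies. Barriers are counted from the separated molecules; unless something else is named they are given in electronic energy, in a conductor-like polarizable continuum model of acetonitrile, at B3LYP-D3(BJ)/def2-TZVP//B3LYP-D3(BJ)/ma-def2-SVP (with p functions on hydrogen); the geometries were optimised in that medium too. The cost of deforming each partner comes up here: the electronic distortion energy of partner A at B3LYP-D3(BJ)/ma-def2-SVP (with p functions on hydrogen) in a conductor-like polarizable continuum model of acetonitrile, 0.3 kcal/mol, is smaller than that of partner B, 25.5 kcal/mol. Distortion and attraction close the account: the 0.3 kcal/mol of electronic energy to distort partner A, the 25.5 kcal/mol of electronic energy to distort partner B and the electronic interaction energy of -16.1 kcal/mol between them add up to the barrier of 9.7 kcal/mol in electronic energy above the separated molecules at B3LYP-D3(BJ)/ma-def2-SVP (with p functions on hydrogen) in a conductor-like polarizable continuum model of acetonitrile. For the step as a whole, the calculation gives a reaction energy in electronic energy between the separate, relaxed molecules of the two sides at B3LYP-D3(BJ)/def2-TZVP//B3LYP-D3(BJ)/ma-def2-SVP (with p functions on hydrogen) in a conductor-like polarizable continuum model of acetonitrile that comes to -4.3 kcal/mol. The height on which this note closes is a barrier in electronic energy above the separated molecules at B3LYP-D3(BJ)/def2-TZVP//B3LYP-D3(BJ)/ma-def2-SVP (with p functions on hydrogen) in a conductor-like polarizable continuum model of acetonitrile that comes to 9.6 kcal/mol. The blind forecast of 22.0 kcal/mol for the barrier in electronic energy above the separated molecules at B3LYP-D3(BJ)/def2-TZVP//B3LYP-D3(BJ)/ma-def2-SVP (with p functions on hydrogen) in a conductor-like polarizable continuum model of acetonitrile was 12.4 kcal/mol too high. This step's barrier is better taken from ωB97M-V/def2-TZVP, which on the same geometries gives 19.0 kcal/mol.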